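Here is what the forecaster had in front of it: `c1(=O)cc(o[c:4]2[cH:2][c:8](c(c(O)c21)/C=N/CC/N=C/c1c(O)cc2oc(cc(=O)c2c1O)C)O)C.F[C:3](F)F>>F[C:3](F)(F)[C@@H:2]1[c:4]2oc(C)cc(c2C(=C([C:8]1O)/C=N/CC/N=C/c1c(c2c(cc(oc2cc1O)C)=O)O)O)=O`. The forecaster pictured a strongly electrophilic, pyramidal trifluoromethyl radical coming down on C2, the only unsubstituted carbon of that ring. As drawn, the step is an attack of a small carbon radical at a ring carbon of a six-membered aromatic ring. You can read the changes off the drawing: C2-C3 forms, and in the product C8-C2 and C2-C4 each drop to a single bond.

What should such a step cost? The forecaster judged C2 to be a very favourable site. It reasoned that the oxygen donors around the ring would make the ring electron-rich. The forecaster thought the carbonyl and imine substituents would withdraw some density and leave the ring strongly polarised. It argued that the electron-poor radical should benefit from polar charge transfer out of the ring. The new radical should spread over C8, C4 and the para carbon, the forecaster reasoned, and that spreading should ease the climb further. It expected the electronic part to lie under that of addition to plain benzene. The forecaster concluded that the free energy of the climb would be dominated by the entropy lost when two species become one. It assumed that the large, flexible substrate would change that cost very little.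

And the new bond at the transition state? The forecaster expected an exothermic step with an early transition state. It inferred that the forming bond would stay long, somewhat beyond its length in additions to unactivated arenes.

Now let us put numbers beside all of this. For the height of the step, you need the ground rules: barriers count from the separated molecules, in gas-phase free energy (low modes after Grimme, 298 K, 1 atm). The neural network potential OrbMol v2 gave both geometries and energies. How high is the step, then? The calculation arrives at a barrier that comes to 15.5 kcal/mol. The blind forecast of 10.0 kcal/mol for the barrier lies 5.5 kcal/mol under the calculated value. And the balance of the two sides? Here you find a -4.1 kcal/mol reaction energy between the separate, relaxed molecules of the two sides. The barrier belongs to one starting conformer.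

Turn now to the ring around C2. What do you see there? The calculation shows C8-C2 of length 1.39 Å at the path's start and a C2-C4 distance of 1.38 Å at the start of the path. Then come a C8-C2 distance of 1.43 Å in the transition structure and a C2-C4 distance of 1.41 Å at the transition state. Then come a C8-C2 distance of 1.51 Å at the product end and a C2-C4 distance of 1.49 Å at the path's product end.

Now the new bond itself, where you meet a C2-C3 distance of 1.54 Å at the path's product end. Beside it stands a C2-C3 distance of 2.10 Å at the saddle point. The forecast of 2.40 Å for C2-C3 is 0.30 Å longer than the calculated value. The potential stands in for ωB97M-V/def2-TZVPD. To agree with DFT on steps of this kind, the energy of the separated reactants was raised by four tenths of a kcal/mol.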